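`C[C:5]1=[CH:7][CH:4]=[CH:8]C1.C[CH:1]=[O:9]>>C[C@@:5]12C[C@@H:8]([CH:4]=[CH:7]1)[C@H:1](C)[O:9]2`

`C[C:5]1=[CH:7][CH:4]=[CH:8]C1.FC(F)(F)[CH:1]=[O:9]>>C[C@@:5]12C[C@@H:8]([CH:4]=[CH:7]1)[C@H:1](C(F)(F)F)[O:9]2`

Each of the two reactions drawn here, read from left to right, is a hetero-Diels-Alder reaction of a diene with a heterodienophile.

Same in both: the diene, a cyclopentadiene with a methyl group on C5. Its double bonds are drawn at C7-C5 and C8-C4, and a methylene carbon closes the five-membered ring between C8 and C5. The partner in both is an aldehyde, with C1 double-bonded to O9 and carrying one hydrogen. The bond changes are shared too: C8-C1 forms and C5-O9 forms, so the aldehyde's carbon and oxygen join the two ends of the diene. No bond breaks as drawn. C1-O9 drops to a single bond, C8-C4 drops to a single bond, C7-C5 drops to a single bond, and C4-C7 rises to a double bond.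

The one change sits on C1. In the methyl member the aldehyde is acetaldehyde, with a methyl group on C1; in the trifluoromethyl member it is trifluoroacetaldehyde, with a trifluoromethyl group there. Either way the varied group is bonded directly to a reacting atom, one end of the new C8-C1 bond. Each product is a bicycle: a new six-membered ring runs through C5, O9, C1, C8, C4 and C7, with the methylene carbon bridging C5 and C8. C4-C7 is its one double bond.

The level and the medium stay the same throughout: B3LYP-D3(BJ)/def2-SVP, in the gas phase; a barrier means, for both members, the height above the separated molecules; which barrier is the lower is said only for gaps over 1.0 kcal/mol; both kinds of energy rest on the geometries computed at B3LYP-D3(BJ)/def2-SVP, and the harmonic frequencies are computed there too; the free energies are for 298.15 K, each molecule taken as an ideal gas at 1 atm; from two separated molecules a barrier in free energy also counts the free motion that is lost when the two move as one at the saddle point, which the electronic energy leaves out. Each member's transition state is the exo one; the endo paths are not compared here.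

In electronic energy, the methyl member has a barrier of 16.2 kcal/mol and the trifluoromethyl member one of 4.1 kcal/mol; the gap is 12.1 kcal/mol, and the lower barrier is the trifluoromethyl member's.

The methyl member comes to a barrier of 31.8 kcal/mol in free energy, the trifluoromethyl member to one of 19.8 kcal/mol: the two lie 12.0 kcal/mol apart, and the trifluoromethyl member has the lower barrier.

The change from electronic energy to free energy moves the methyl member's barrier by +15.6 kcal/mol and the trifluoromethyl member's by +15.7 kcal/mol; the gap between the two, counted as the trifluoromethyl member's barrier less the methyl member's, changes from -12.1 kcal/mol to -12.0 kcal/mol, by 0.1 kcal/mol.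

Among 509 counted pairs that 516 reactions of the class form, 15.2 kcal/mol is the median size of a barrier's move and 0.4 kcal/mol that of a gap's; eight of ten gaps move by 0.7 kcal/mol or less; the order that is called in electronic energy, in 357 pairs, stands in free energy in 325, is turned round in none and is too close to call in 32; this pair is one of those counted.

Turning to a further pair of the class, the gap in free energy is usually found within 0.7 kcal/mol of the gap in electronic energy; against a gap's 0.4 kcal/mol, a barrier's own median move is 15.2 kcal/mol: twice as much or more; these numbers leave aside how near the harmonic treatment comes to the truth.

This pair's gap moves by 0.1 kcal/mol, within the 0.7 kcal/mol that eight of ten keep; the pair's order holds: the trifluoromethyl member has the lower barrier in electronic energy and in free energy.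

How often such an estimate holds was counted on some computed cases of the class; for further cases it may hold less often.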